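Which bonds have to be made, and which broken, in the step `[CH:5]#[N+:7][CH2-:1].Clc1cccc(C[C:4]#[CH:2])c1>>Clc1cccc(C[C:4]2=[CH:2][CH:5]=[N:7][CH2:1]2)c1`?

The step drawn here, read from left to right, is a 1,3-dipolar cycloaddition of a nitrile ylide to an alkyne.

Two bonds have to be made, C5-C2 and C1-C4, and the drawing shows none that breaks. C5 and C1 are the two carbon ends of the nitrile ylide. C5 carries one hydrogen and is triple-bonded to N7, which bears the formal positive charge. N7 is singly bonded to C1, a methylene end with the formal negative charge. The other partner is a terminal alkyne: C2 carries the hydrogen, and C4 carries a methylene group that links it to a benzene ring, with chlorine meta to that methylene. The new bonds therefore join the hydrogen-bearing ends C5 and C2, and the methylene end C1 to the substituted alkyne carbon C4. In the product, C2-C4 is a double bond where the alkyne has a triple bond, the carbon-nitrogen bond at C5 is double where the ylide has a triple bond, and neither formal charge remains. C1, N7, C5, C2 and C4 make up a five-membered ring.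

Barriers are told in electronic energy, at B3LYP-D3(BJ)/def2-SVP; nothing was optimised in a solvent model: the gas-phase geometries are kept, and the energy in such a model is computed on them as they are; every barrier is taken from the separated molecules.

For this step a barrier of 6.3 kcal/mol in the gas phase stands beside one of 9.1 kcal/mol in a conductor-like polarizable continuum model of acetonitrile: the change of medium shifts the barrier by +2.8 kcal/mol.

In the class as counted, 305 steps, the barrier shifts by a median of +1.8 kcal/mol, in eight of ten steps by +1.1 kcal/mol to +2.6 kcal/mol; this step is one of the counted; it lies above that span.

If a further step of this class is in question, the barrier in the conductor-like model of acetonitrile is estimated as the one in the gas phase plus 1.8 kcal/mol; the margin that goes with the estimate is 0.8 kcal/mol (so far does the span reach from its median); no error of a continuum model is in that margin, only the spread of the shift.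

For the step at hand, 6.3 kcal/mol plus 1.8 kcal/mol gives 8.1 kcal/mol, while the conductor-like model of acetonitrile gives 9.1 kcal/mol, a distance of 1.0 kcal/mol, outside the margin; without the 1.8 kcal/mol of the rule the gap is 2.8 kcal/mol.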